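Which bonds change in this step, and what does each molecule become?

Start with the groups on the reacting atoms in `[CH3:5][OH:8].Fc1cc(F)cc([N:4]=[CH2:7])c1>>[CH2:5]=[O:8].Fc1cc(F)cc([NH:4][CH3:7])c1`. On the alcohol side, C5 bears H5, two further hydrogens and O8, and O8 bears H8. On the imine side, C7 is a methylene end doubly bonded to N4, and N4 is joined to a six-membered benzene ring. Two ring carbons, each meta to the one bearing N4, carry a fluorine atom.

The step drawn here, read from left to right, is an uncatalysed transfer of two hydrogens from an alcohol to an imine.

The alcohol on the left is methanol, and its partner is the imine of that fluorinated aniline. On the right stand formaldehyde and a secondary amine. H5 passes from C5 to C7: H5-C5 is lost and H5-C7 is the new bond. H8 passes from O8 to N4: O8-H8 is lost and H8-N4 is the new bond. C5-O8 rises to a double bond, which makes formaldehyde, with two hydrogens on C5. C7-N4 drops to a single bond. C7 is now a methyl carbon attached to N4, and N4 carries the former H8, that methyl group and the ring.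

Each reaction energy is taken between the separate, relaxed molecules of the two sides; electronic energies in the gas phase are used throughout; one set of geometries, optimised at B3LYP-D3(BJ)/def2-SVP, serves both levels. From M06-2X/def2-TZVP to ωB97M-V/def2-TZVP this step's reaction energy goes from -6.9 kcal/mol to -7.8 kcal/mol; that is a shift of -0.9 kcal/mol. Within the class, over 168 counted steps, the median shift is -1.2 kcal/mol and eight of ten fall between -1.6 kcal/mol and -0.9 kcal/mol; this step, one of those counted, lies at the upper end of that span. On a further step of the class, take 1.2 kcal/mol off its reaction energy at M06-2X/def2-TZVP to estimate the one at ωB97M-V/def2-TZVP, with a margin of 0.4 kcal/mol, that span's farthest reach from its median; it is the shift's spread that the margin measures: how near either level comes to the true value is another matter. For this step the rule yields -6.9 kcal/mol less 1.2 kcal/mol, that is -8.1 kcal/mol, against -7.8 kcal/mol at ωB97M-V/def2-TZVP, a gap of 0.3 kcal/mol, inside the margin.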